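What can be read off the drawings before any energy is asked for? The diene `[CH2:1]=[CH:8][C:3](=[CH2:9])Br` carries a bromine on C3, an atom inside the reacting set, and it is the same molecule in both reactions. The partner is an aldehyde, `C[CH:2]=[O:7]` in one case and `[O:7]=[CH:2]C(F)(F)F` in the other. The group that varies sits directly on C2, the carbonyl carbon, and C2 is one end of a new bond. Written out with labels, the methyl case is `Br[C:3]([CH:8]=[CH2:1])=[CH2:9].C[CH:2]=[O:7]>>C[C@H:2]1[CH2:9][C:3](Br)=[CH:8][CH2:1][O:7]1`. Two bonds form, C9-C2 and C1-O7, and a six-membered ring with one oxygen results. In both members the reacting atoms form a ring of six atoms at the transition state, and both are exo.

What would one guess from that alone? The forecaster reasoned that the step depends on how willingly C2 accepts electron density from C9. It thought that a methyl group would feed density into the carbonyl and leave the aldehyde a poorer electrophile. The trifluoromethyl group was expected to pull density away from C2 and O7, and the forecaster expected the empty carbonyl orbital to be lowered by it. The forecaster therefore expected the trifluoromethyl member to have the lower barrier, by a clear margin.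

A convention is needed before any energy: what follows is electronic energy at ωB97M-V/def2-TZVP on geometries from B3LYP-D3(BJ)/def2-SVP in the gas phase wherever nothing else is named, with each barrier counted from the separated molecules. On the order of the two barriers, the blind forecast that the trifluoromethyl member would have the lower barrier holds: the barrier in electronic energy above the separated molecules at ωB97M-V/def2-TZVP//B3LYP-D3(BJ)/def2-SVP in the gas phase for the methyl member, 26.8 kcal/mol, is higher than that for the trifluoromethyl member, 17.4 kcal/mol. As to the size of the gap, the blind forecast of 7.0 kcal/mol for the gap by which the trifluoromethyl member would lie below the other, both barriers taken in electronic energy above the separated molecules at ωB97M-V/def2-TZVP//B3LYP-D3(BJ)/def2-SVP in the gas phase, came out 2.4 kcal/mol too small. In the calculation, the barrier in electronic energy above the separated molecules at ωB97M-V/def2-TZVP//B3LYP-D3(BJ)/def2-SVP in the gas phase of the trifluoromethyl member lies 9.4 kcal/mol below that of the methyl member.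

What has to be known next is where each step ends. Here the reaction energy in electronic energy between the separate, relaxed molecules of the two sides at ωB97M-V/def2-TZVP//B3LYP-D3(BJ)/def2-SVP in the gas phase for the methyl member, -28.5 kcal/mol, is higher than that for the trifluoromethyl member, -36.6 kcal/mol.

Now the two transition states. The changed group stands on C2. The bond to ask about is C9-C2, and then its companion C1-O7. One more convention is due: bond orders are Wiberg bond orders in the IAO basis, at B3LYP-D3(BJ)/def2-SVP. For several quantities the computed structures give one answer: the two members are about the same in the C9-C2 distance and the mean share of their change in bond order that the two forming bonds have made, all at the transition state. At the oxygen end, C1-O7 at the transition state of the methyl member, 2.02 Å, is shorter than that bond at the transition state of the trifluoromethyl member, 2.12 Å. How evenly do the bonds change? By the computed bond orders, the synchronicity at the transition state of the methyl member, 0.88, is larger than that at the transition state of the trifluoromethyl member, 0.80. Within one member, at the transition state of the trifluoromethyl member, C1-O7 is less advanced than C9-C2.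

Does the C1-O7 distance at the transition state go along with the barrier in this pair? In this pair the lower barrier in electronic energy above the separated molecules at ωB97M-V/def2-TZVP//B3LYP-D3(BJ)/def2-SVP in the gas phase goes with the longer C1-O7 distance at the transition state.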